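The drawing is `c1[cH:8][c:1]([o:5]c1)[C:3]([NH:6][c:4]1cc(-c2[nH]c3c(n2)cc(cn3)F)c(F)cc1)=[O:7]`. Start at the fluorine on the pyridine ring, which is fused to an imidazole ring. The imidazole carbon between its two nitrogens carries a fluorobenzene ring, and C4 of that ring holds the amide nitrogen N6. From N6 the chain reaches carbonyl carbon C3, with O7 on it, and C3 is bonded to C1 of the furan ring that closes the molecule. The moving part is C3-N6, the link between that carbonyl carbon and the nitrogen. The motion is a turn about the carbon-nitrogen bond in an N-aryl amide. C4 and H6 trade places: C4 is on the side of O7 in the form it leaves, H6 in the form it reaches. The source of coordinates and energies is OrbMol v2 (a neural network potential).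

The forecaster, seeing only the drawing, took C3-N6 for a true partial double bond rather than a simple aryl twist. It read the start as the usual trans secondary amide, close to planar, with a weak contact between an ortho ring hydrogen and O7 and with the furan oxygen O5 lying near H6 as a mild attraction. In the end form it saw H6 beside O7 and the aryl ring pushed against the furan, which forced a twist, cost conjugation and contacts, and placed that form above the start by more than in a plain anilide. At the saddle it had the nitrogen lone pair leaving the carbonyl and the nitrogen pyramidalising. It judged this cheaper than in a simple alkyl amide, since the aryl ring competes for that lone pair and the electron-rich furan donates into the carbonyl, while the remote fluorine counted for little. It also expected the axis to stretch toward a single bond.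

The potential approximates ωB97M-V in def2-TZVPD. The torsion angle O7-C3-N6-H6 is about -175° in the form it leaves, 68° in the transition structure and about 5° in the form it reaches. The measure is gas-phase electronic energy, from the starting minimum. The rotation crosses a barrier of 18.3 kcal/mol. The barrier rests on a single initial conformer. Counted from the start, the final form is 6.4 kcal/mol higher, leaving a return barrier of 11.9 kcal/mol. On the barrier the forecaster said 16.0 kcal/mol, which is 2.3 kcal/mol too low. The guess of 5.0 kcal/mol for the end minus the start came out 1.4 kcal/mol too low.

C3-N6 runs from 1.37 Å through 1.44 Å at the saddle to 1.37 Å. On the axis at the saddle point the forecaster said 1.43 Å, which is 0.01 Å too short. The torsion O7-C3-N6-C4 goes from about -5° in the form it leaves to -62° at the saddle and to about -155° in the form it reaches. At the saddle point C4 and H6 straddle the carbonyl plane and lean toward O7. The sum of the three bond angles at N6 is 360° in the form it leaves, about 340° in the transition state and 357° in the form it reaches. C3-O7 is 1.22 Å in the form it leaves, 1.20 Å in the transition state and 1.22 Å in the form it reaches. In the form it leaves C3-C1 is 1.48 Å, at the transition state 1.46 Å, in the form it reaches 1.48 Å. The twist about C3-C1 (zero when flat) goes from about 0° in the form it leaves to about 0° at the saddle and to about 20° in the form it reaches. N6-C4 turns as well on the way. The distance H6···O5 stands at 3.4 Å at the saddle, against 2.2 Å in the form it leaves and 3.8 Å in the form it reaches. Just one of the two ways over the top was computed.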